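What barrier do several levels of theory give for the step `[CH3:9][OH:4].CCC/[N:8]=[CH:3]/c1ccccc1>>[CH2:9]=[O:4].CCC[NH:8][CH2:3]c1ccccc1`, and what is the shift of each level against the level of the geometry?

H9-C9 breaks and O4-H4 breaks in the alcohol `[CH3:9][OH:4]`, while H9-C3 forms and H4-N8 forms at the imine `CCC/[N:8]=[CH:3]/c1ccccc1`. H9 thus passes from C9 to C3, and H4 passes from O4 to N8. C9-O4 rises to a double bond, which leaves `C=O`. C3-N8 drops to a single bond, which leaves `CCC[NH:8][CH2:3]c1ccccc1`. The phenyl ring on C3 and the propyl chain on N8 stay as drawn on both sides of the arrow.

The step drawn here, read from left to right, is an uncatalysed transfer of two hydrogens from an alcohol to an imine.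

The saddle point of this step and the minima on both sides were optimised at B3LYP-D3(BJ)/def2-SVP in gas phase. Every other level here is a single point on those optimised geometries. What height does the saddle point have at the level of the optimisation, what do the single points give, and how far does each of them stand from that first value?

Energies are given in electronic energy at B3LYP-D3(BJ)/def2-SVP in the gas phase, unless something else is named, and a barrier is counted from the separated molecules. The optimisation level itself gives the step a barrier of 20.5 kcal/mol in electronic energy above the separated molecules at B3LYP-D3(BJ)/def2-SVP in the gas phase.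

Now the single points, taken by the names of their levels. The first of them yields a barrier of 29.3 kcal/mol in electronic energy above the separated molecules at B3LYP/6-31G(d)//B3LYP-D3(BJ)/def2-SVP in the gas phase. The second comes out as a barrier of 25.9 kcal/mol in electronic energy above the separated molecules at B3LYP-D3(BJ)/def2-TZVP//B3LYP-D3(BJ)/def2-SVP in the gas phase. The third brings a barrier of 23.8 kcal/mol in electronic energy above the separated molecules at PBE0-D3(BJ)/def2-TZVP//B3LYP-D3(BJ)/def2-SVP in the gas phase. The fourth gives a barrier of 28.6 kcal/mol in electronic energy above the separated molecules at ωB97X-D/6-311+G(d,p)//B3LYP-D3(BJ)/def2-SVP in the gas phase.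

What about the energy of the two sides of the arrow? The optimisation level has a reaction energy of 3.5 kcal/mol in electronic energy between the separate, relaxed molecules of the two sides at B3LYP-D3(BJ)/def2-SVP in the gas phase. The single points, in the same sequence, start with a reaction energy of 4.7 kcal/mol in electronic energy between the separate, relaxed molecules of the two sides at B3LYP/6-31G(d)//B3LYP-D3(BJ)/def2-SVP in the gas phase. Next stands a reaction energy of 6.0 kcal/mol in electronic energy between the separate, relaxed molecules of the two sides at B3LYP-D3(BJ)/def2-TZVP//B3LYP-D3(BJ)/def2-SVP in the gas phase. Then comes a reaction energy of 5.5 kcal/mol in electronic energy between the separate, relaxed molecules of the two sides at PBE0-D3(BJ)/def2-TZVP//B3LYP-D3(BJ)/def2-SVP in the gas phase. The sequence closes with a reaction energy of 3.5 kcal/mol in electronic energy between the separate, relaxed molecules of the two sides at ωB97X-D/6-311+G(d,p)//B3LYP-D3(BJ)/def2-SVP in the gas phase.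

How large is the shift of each single point against the optimisation level, and in which direction? Here is the first of the four: in electronic energy in the gas phase, the change from B3LYP-D3(BJ)/def2-SVP to B3LYP/6-31G(d)//B3LYP-D3(BJ)/def2-SVP raises the barrier, counted from the separated molecules, by 8.8 kcal/mol. For the second single point, in electronic energy in the gas phase, the change from B3LYP-D3(BJ)/def2-SVP to B3LYP-D3(BJ)/def2-TZVP//B3LYP-D3(BJ)/def2-SVP raises the barrier, counted from the separated molecules, by 5.4 kcal/mol. For the third, in electronic energy in the gas phase, the change from B3LYP-D3(BJ)/def2-SVP to PBE0-D3(BJ)/def2-TZVP//B3LYP-D3(BJ)/def2-SVP raises the barrier, counted from the separated molecules, by 3.4 kcal/mol. For the fourth, in electronic energy in the gas phase, the change from B3LYP-D3(BJ)/def2-SVP to ωB97X-D/6-311+G(d,p)//B3LYP-D3(BJ)/def2-SVP raises the barrier, counted from the separated molecules, by 8.1 kcal/mol.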